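`CC(C)(C)OC[C:2]#[CH:8].C[S:9][OH:3]>>CC(C)(C)OC/[CH:2]=[CH:8]/[S@:9](C)=[O:3]`

`CCOC(=O)C[C:2]#[CH:8].C[S:9][OH:3]>>CCOC(=O)C/[CH:2]=[CH:8]/[S@:9](C)=[O:3]`

The two reactions drawn here belong to one class: read from left to right, each is a syn addition of a sulfenic acid to an alkyne over five centres, giving the vinyl sulfoxide.

The single change between the two structures is one group: a tert-butoxy group, bound through its ether oxygen, in the tert-butoxy member, and an ethoxycarbonyl group, bound through its carbonyl carbon, in the ethoxycarbonyl member. In each, this group stands on the methylene carbon attached to C2. That methylene carbon takes no part in the bond changes, and it separates the group from C2, leaving the group bonded to no reacting atom. Everything else is common to both reactions. The alkyne is terminal: C2 and C8 share the triple bond, and C8 bears a hydrogen. The partner is the same small molecule, with S9 bearing a methyl group and O3, and with H3 on O3. In the same step, O3-H3 breaks, C2-H3 forms and C8-S9 forms. C2-C8, drawn triple in the alkyne, is drawn double in the product. O3 stays on S9 as the sulfoxide oxygen, with O3-S9 going from single to double as drawn. In each product, C2 carries the former H3 and the methylene carbon with its group, while C8 carries its hydrogen and the methyl sulfoxide. H3 and S9 stand on the same side of the double bond.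

The barriers are given in electronic energy, all of them at B3LYP-D3(BJ)/def2-SVP; both members' barriers are counted from the separated molecules; at 1.0 kcal/mol or less a gap counts as too close to call; both media use one set of geometries, optimised in the gas phase. The tert-butoxy member comes to a barrier of 6.3 kcal/mol in the gas phase, the ethoxycarbonyl member to one of 8.2 kcal/mol; between the two lies a gap of 1.9 kcal/mol, the tert-butoxy member being the lower. In a conductor-like polarizable continuum model of toluene the barrier is 8.1 kcal/mol for the tert-butoxy member and 10.4 kcal/mol for the ethoxycarbonyl member, a gap of 2.3 kcal/mol with the tert-butoxy member as the lower. With the change of medium the tert-butoxy member's barrier moves by +1.8 kcal/mol and the ethoxycarbonyl member's by +2.2 kcal/mol; taken as the ethoxycarbonyl member's barrier less the tert-butoxy member's, the gap is +1.9 kcal/mol in the gas phase and +2.3 kcal/mol in the conductor-like model of toluene, a move of 0.4 kcal/mol. Over 274 counted pairs, made of 197 reactions of this class, a barrier's move has a median size of 1.8 kcal/mol, a gap's move one of 0.2 kcal/mol, and eight of ten gaps move by no more than 0.4 kcal/mol; the order that is called in the gas phase, in 119 pairs, stands in the conductor-like model of toluene in 111, is turned round in none and is too close to call in 8; this pair is among those counted. Where a further pair of the class comes in, the gap in the conductor-like model of toluene is estimated as the gap in the gas phase, plus or minus 0.4 kcal/mol in eight cases of ten; a barrier by itself moves by 1.8 kcal/mol in the median, at least twice as far as a gap (0.2 kcal/mol); these numbers are on the change of medium alone, not on how true the continuum model is. With 0.4 kcal/mol, the move of this pair's gap lies within the allowance of 0.4 kcal/mol; the tert-butoxy member has the lower barrier in the gas phase and in the conductor-like model of toluene alike: the order holds.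

How often such an estimate holds was counted on some computed cases of the class; for further cases it may hold less often.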